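`N[CH:2](C[C:3](O)=[O:8])[OH:1]`

Six atoms carry all the change at the saddle point: O1, C2, H2, C3, O8 and H1 close up into a ring of six there, and two hydrogens pass across it. The starting material is `NC(O)CC(=O)O`, labelled `N[CH:2](C[C:3](O)=[O:8])[OH:1]`. C2 holds an amino group, the hydroxyl O1-H1 and the hydrogen H2; one methylene group away sits the acid carbon C3 with its carbonyl oxygen O8.

Read off the drawn structures, the step is a double hand-over. C2-H2 breaks and C3-H2 forms, so H2 goes from one carbon to the other. O1-H1 breaks and O8-H1 forms, so the hydroxyl hydrogen goes from oxygen to oxygen. C2-O1 rises to a double bond, and C3-O8 drops to a single bond. What comes out is `N[C:2](=[O:1])C[CH:3](O)[OH:8]`: an amide at C2 and two hydroxyl groups on C3.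

As someone who makes molecules, I ask plain things of such a result. How high is the hill for moving H2 and H1 through this ring? And how does the answer depend on the method chosen for the energy? The geometries come from B3LYP-D3(BJ)/def2-SVP alone. The convention comes before any energy: barriers are counted from the minimum at the reactant end of the path; unless something else is named they are given in electronic energy, in the gas phase, at B3LYP-D3(BJ)/def2-SVP.

For the climb itself, the optimised structures yield a barrier of 53.1 kcal/mol in electronic energy above the minimum at the reactant end of the path at B3LYP-D3(BJ)/def2-SVP in the gas phase. What do the other methods say? In full, keeping the structures of the saddle point and of the minima on both sides as B3LYP-D3(BJ)/def2-SVP gave them, the barrier in electronic energy above the minimum at the reactant end of the path in the gas phase is 53.1 kcal/mol at B3LYP-D3(BJ)/def2-SVP, 54.3 kcal/mol at B3LYP/def2-SVP, 60.1 kcal/mol at M06-2X/def2-TZVP and 59.1 kcal/mol at ωB97M-V/def2-TZVP.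

The energy of the whole step is a separate matter. The geometry's own level has a -4.3 kcal/mol reaction energy in electronic energy between the minima at the two ends of the path at B3LYP-D3(BJ)/def2-SVP in the gas phase. With the dispersion term left out, the computed value is a -4.3 kcal/mol reaction energy in electronic energy between the minima at the two ends of the path at B3LYP/def2-SVP//B3LYP-D3(BJ)/def2-SVP in the gas phase. Next comes a -3.4 kcal/mol reaction energy in electronic energy between the minima at the two ends of the path at M06-2X/def2-TZVP//B3LYP-D3(BJ)/def2-SVP in the gas phase. The remaining entry is a -3.0 kcal/mol reaction energy in electronic energy between the minima at the two ends of the path at ωB97M-V/def2-TZVP//B3LYP-D3(BJ)/def2-SVP in the gas phase.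

Now the differences in the barrier, in the same order. As for the dispersion term, at B3LYP-D3(BJ)/def2-SVP, in electronic energy, the D3(BJ) dispersion term lowers the barrier, counted from the minimum at the reactant end of the path, by 1.3 kcal/mol. Then, in electronic energy in the gas phase, the change from B3LYP-D3(BJ)/def2-SVP to M06-2X/def2-TZVP//B3LYP-D3(BJ)/def2-SVP raises the barrier, counted from the minimum at the reactant end of the path, by 7.0 kcal/mol. Finally, in electronic energy in the gas phase, the change from B3LYP-D3(BJ)/def2-SVP to ωB97M-V/def2-TZVP//B3LYP-D3(BJ)/def2-SVP raises the barrier, counted from the minimum at the reactant end of the path, by 6.0 kcal/mol.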